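Notes to self, starting from the drawing. In `C[C:7]#[N+:3][CH2-:4]` the chain runs C4, N3, C7: C4 is a methylene end with the formal minus charge, N3 has the formal plus charge, and C7 carries a methyl group. In `C[C:1](C=O)=[CH2:2]` the double bond is C1-C2: C2 is a methylene end, and C1 carries a methyl group and a formyl group.

These two molecules can meet in two ways, and each way forms two bonds. One path, named substituted carbon at substituted carbon, joins C7 to C1 and C4 to C2: `C[C:7]#[N+:3][CH2-:4].C[C:1](C=O)=[CH2:2]>>C[C:7]1=[N:3][CH2:4][CH2:2][C@:1]1(C)C=O`. Its drawn product is `C[C:7]1=[N:3][CH2:4][CH2:2][C@:1]1(C)C=O`. The other path, named substituted carbon at unsubstituted carbon, joins C7 to C2 and C4 to C1: `C[C:7]#[N+:3][CH2-:4].C[C:1](C=O)=[CH2:2]>>C[C:7]1=[N:3][CH2:4][C@@:1](C)(C=O)[CH2:2]1`. Its drawn product is `C[C:7]1=[N:3][CH2:4][C@@:1](C)(C=O)[CH2:2]1`. Both products hold a five-membered ring. C1-C2 drops to a single bond and N3-C7 drops to a double bond on either path.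

Now the reasoning from the structures alone. The forecaster reasoned that C4 would be the nucleophilic end of this molecule and C7 the electrophilic end. It reasoned that C2 would be the electrophilic carbon of the double bond, so the electronic match would pair C4 with C2 and C7 with C1. The forecaster expected the formyl group to stabilise the negative character developing at C1. The forecaster thought that the methyl group on C7 would get in the way of the two groups on C1. It argued that the alternative pairing would escape this but would force C4 onto C1, a poor place to accept electron density. The forecaster judged that the electronic match would matter more than the extra methyl contact. The forecaster expected that the substituted carbon at substituted carbon path would have the lower barrier, and it guessed a size for the gap as well.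

For the energies, the level is ωB97M-V/def2-TZVP//B3LYP-D3(BJ)/def2-SVP in the gas phase, the energies are given in electronic energy and a barrier is counted from the separated molecules, unless something else is named. The blind forecast that the substituted carbon at substituted carbon path would have the lower barrier holds: the barrier in electronic energy above the separated molecules at ωB97M-V/def2-TZVP//B3LYP-D3(BJ)/def2-SVP in the gas phase on the substituted carbon at substituted carbon path, -0.3 kcal/mol, is lower than that on the substituted carbon at unsubstituted carbon path, 1.0 kcal/mol. On the size of the gap, the blind forecast of 2.5 kcal/mol for the gap by which the substituted carbon at substituted carbon path would lie below the other, both barriers taken in electronic energy above the separated molecules at ωB97M-V/def2-TZVP//B3LYP-D3(BJ)/def2-SVP in the gas phase, came out 1.2 kcal/mol too large, which counts as a hit.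

Next, how far the new bonds have come at each transition state; the bond orders are of Wiberg's kind, in the IAO basis, at B3LYP-D3(BJ)/def2-SVP. C7-C1 has made 11% of its change in bond order at the transition state of the substituted carbon at substituted carbon path, and C4-C2 has made 26% of its change in bond order. Turning to the other path, C7-C2 has made 22% of its change in bond order at the transition state of the substituted carbon at unsubstituted carbon path, and C4-C1 has made 12% of its change in bond order.

Back to the barriers themselves: the substituted carbon at substituted carbon path is favoured over the substituted carbon at unsubstituted carbon path, of the paths computed. Put as a number, the barrier in electronic energy above the separated molecules at ωB97M-V/def2-TZVP//B3LYP-D3(BJ)/def2-SVP in the gas phase of the substituted carbon at unsubstituted carbon path lies 1.3 kcal/mol above that of the substituted carbon at substituted carbon path.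

What sets the two transition states apart? Start with their place on the path: the transition state is early in both paths. Setting the two bonds of each path against those of the other, the mean share of their change in bond order that the two forming bonds have made at the transition state of the substituted carbon at substituted carbon path, 18%, and that at the transition state of the substituted carbon at unsubstituted carbon path, 17%, are about the same. The number to put beside that is synchronicity: the synchronicity at the transition state of the substituted carbon at substituted carbon path, 0.61, is smaller than that at the transition state of the substituted carbon at unsubstituted carbon path, 0.69.

Each path ends at its own product, and the two rings carry their groups in different places. For those two products, the reaction energy in electronic energy between the separate, relaxed molecules of the two sides at ωB97M-V/def2-TZVP//B3LYP-D3(BJ)/def2-SVP in the gas phase on the substituted carbon at unsubstituted carbon path, -75.0 kcal/mol, is lower than that on the substituted carbon at substituted carbon path, -73.8 kcal/mol. One more look at the barriers, now with the energies of the geometry method: the barrier in electronic energy above the separated molecules at B3LYP-D3(BJ)/def2-SVP in the gas phase on the substituted carbon at substituted carbon path, -4.1 kcal/mol, is lower than that on the substituted carbon at unsubstituted carbon path, -2.8 kcal/mol.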